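`Brc1ccc(/[CH:7]=[CH:5]/[O:1][CH2:9][C:4]#[CH:2])cc1`

C7 carries a bromophenyl ring and stands in a double bond to C5. C5 holds O1, and O1 is joined to the methylene carbon C9. C9 bears the alkyne, whose inner carbon is C4 and whose terminal carbon is C2. What does the drawing commit us to? The reaction as drawn is `Brc1ccc(/[CH:7]=[CH:5]/[O:1][CH2:9][C:4]#[CH:2])cc1>>Brc1ccc([C@H:7]([CH:2]=[C:4]=[CH2:9])[CH:5]=[O:1])cc1`. C7-C2 forms and O1-C9 breaks. C5-O1 rises to a double bond, C9-C4 rises to a double bond, C4-C2 drops from a triple to a double bond and C7-C5 drops to a single bond. The right-hand side thus holds an aldehyde group and an allene on C7. At the transition state the reacting atoms form a ring of six atoms: C7, C5, O1, C9, C4 and C2. The step drawn here, read from left to right, is a propargyl Claisen-type [3,3]-sigmatropic rearrangement to an allene.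

What would one expect from these structures alone? The forecaster reasoned that the alkyne would have to bend out of line to let C2 reach C7. That bending should make the barrier harder to pass. The aryl group on C7 should lower the barrier somewhat. The forecaster reasoned that O1-C9 would change before C7-C2, since the breaking bond should be weaker than the forming bond is strong. The forecaster expected one continuous stage through a single transition state. The forecaster judged that this transition state would be early, since forming the aldehyde should make the step release energy.

Now to the calculation. The level is B3LYP-D3(BJ)/def2-SVP in the gas phase and the energies are given in electronic energy, unless something else is named; a barrier is counted from the minimum at the reactant end of the path. The bond orders are of Wiberg's kind, in the IAO basis and the charges are IAO charges.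

How far apart are C7 and C2 near the start of the stretch, and how strong is O1-C9 there? 2% into the stretch of the path in which the bonds change, the electronic energy at B3LYP-D3(BJ)/def2-SVP in the gas phase stands at 15.0 kcal/mol above the minimum at the reactant end of the path; C7-C2 is 2.63 Å long (bond order 0.04), O1-C9 is 1.47 Å long (0.88).

Where along the stretch does the transition state lie? The transition state lies at 38% of the stretch of the path in which the bonds change. The blind forecast that the transition state would be early holds: the two forming and breaking bonds have made 39% of their change in bond order at the transition state, on average: by that measure (under 40% early, over 60% late) it is early; where it lies on the way, in per cent of the stretch, is another measure.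

Do O1-C9 and C7-C2 change one after the other? O1-C9 is half changed at 39% of the stretch of the path in which the bonds change, and C7-C2 is half changed at 53% of that stretch. The blind forecast that O1-C9 would change before C7-C2 along the path is one that the numbers lean toward: they put O1-C9 ahead, though not by enough on every measure for a firm call.

In how many stages does the path run? The forecast that the path would run in one stage holds: the path runs in one stage.

How high is the climb to the transition state? The calculation gives a 30.5 kcal/mol barrier in electronic energy above the minimum at the reactant end of the path at ωB97M-V/def2-TZVP//B3LYP-D3(BJ)/def2-SVP in the gas phase. Beside it stands a 26.1 kcal/mol barrier in electronic energy above the minimum at the reactant end of the path at B3LYP-D3(BJ)/def2-SVP in the gas phase. The blind forecast of 31.0 kcal/mol for the barrier in electronic energy above the minimum at the reactant end of the path at B3LYP-D3(BJ)/def2-SVP in the gas phase came out 4.9 kcal/mol too high.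

And how long are C7-C2 and O1-C9 toward the close of the stretch? 96% into the stretch of the path in which the bonds change, the electronic energy at B3LYP-D3(BJ)/def2-SVP in the gas phase stands at 4.2 kcal/mol below the minimum at the reactant end of the path; C7-C2 is 1.59 Å long (bond order 0.91), O1-C9 is 2.44 Å long (0.03). At 96% of that stretch the path is not yet at its end: the energy there lies 16.0 kcal/mol above the minimum at the product end of the path. The step has a reaction energy in electronic energy between the minima at the two ends of the path at B3LYP-D3(BJ)/def2-SVP in the gas phase that comes to -20.2 kcal/mol.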